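How high is the barrier in each of these molecules? The energies and geometries stem from OrbMol v2, a neural network potential. We turn to the board and start from the drawings, reading each one ring by ring.

First comes `[c:4]1([CH2:3]N2CCN(CC2)c2ccccc2OC)[n:7](-[c:2]2[c:8]3c(cccc3)cc[cH:5]2)[cH:6]cc1`, case A. A pyrrole ring sits on a naphthalene through N7-C2, and a piperazine ring with a methoxyphenyl group on its far nitrogen hangs from the pyrrole by a single carbon. Of the four atoms beside the axis of case A, C6 bears a hydrogen, C4 bears a methylene carbon, C5 bears a hydrogen and C8 belongs to a fused ring.

Next we draw `C1CC1C(Nc1nc2[n:11]([c:13](-[c:16]3[cH:12]ccc[c:9]3[CH2:10]OC(C)(C)C)[cH:14]cc2)n1)=O`, case B. Here a benzene ring with a tert-butyl ether on its side arm meets a fused triazolopyridine at C16-C13, and the triazole half of that fused system holds a cyclopropane amide. Next to the axis of case B, N11 belongs to a fused ring, C14 bears a hydrogen, C9 bears a methylene carbon and C12 bears a hydrogen.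

Then we draw `[cH:17]1[c:24](-[c:23]2[cH:21]ccc[c:19]2[CH2:20]C)[c:18]2c([nH]c(C(NC[C@@H](C(O)=O)N)=O)c2CCC)cc1`, case C. An indole with a propyl group and an amide on its pyrrole ring, the amide ending in an amino acid, joins a benzene ring with an ethyl group at C23-C24. Around C23-C24 of case C, C18 belongs to a fused ring, C17 bears a hydrogen, C19 bears a methylene carbon and C21 bears a hydrogen.

Case A hangs its axis on a ring nitrogen, while case B and case C hang theirs between ring carbons. Each shows a turn about the bond linking two aromatic rings, through the plane. With a finger on each axis, we walk the rings around and call out which neighbours meet, starting from the first drawing.

Going through the plane brings C4 of case A past C5 and C6 past C8. The twist about N7-C2 of case A reads 9° at the transition state, against about 75° in the form it leaves and about 85° in the form it reaches. At the saddle point, where C4 of case A meets C5, H3···H5 is down to 1.82 Å.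

We move our finger to the second drawing. At the transition state C9 of case B faces C14 and C12 faces N11. The twist about C16-C13 of case B is about 75° in the form it leaves, 4° at the transition state and about 55° in the form it reaches. Where C9 of case B passes C14, the nearest approach is H10···H14 at 1.81 Å.

We finish the walk on the third drawing. Going through the plane brings C19 of case C past C17 and C21 past C18. At the saddle point the twist about C23-C24 of case C comes to 9°; it is about 80° in the form it leaves and about 75° in the form it reaches. Where C19 of case C passes C17, H20···H17 closes to 1.72 Å at the transition state.

How do the barriers rank? To answer, we need energies on the board. Gas-phase electronic energy is meant, measured from the first minimum. We write down an 11.3 kcal/mol barrier for case B, and beside it we put a saddle point 22.3 kcal/mol above the start for case A. Then we add a 28.4 kcal/mol barrier for case C. A single starting conformer stands behind each barrier. We also note where each turn ends. Counted from the start, the final form of case A is 1.7 kcal/mol higher. The end of case B lies at 0.7 kcal/mol against the start, which counts as level. The end of case C lies 1.3 kcal/mol above the start.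

Ranked by rising barrier: case B, case A, case C. We set these numbers beside the drawings and keep both in view. These are different molecules, so a gap in barrier need not come from the axis alone. Ring systems, side groups and axis atoms all change from one drawing to the next on our board. The potential was trained to match ωB97M-V/def2-TZVPD. We add a last note under the numbers before we put down the chalk. Each molecule has one located saddle point here, and more may exist.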